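`CC(C)[C:5]#[N+:8][O-:1].C[C:6](C(F)(F)F)=[CH2:2]`

How far does the barrier of this cycloaddition move when the fluorine on C6 gives way to a trifluoromethyl group?

Let us begin with what the drawings show. The nitrile oxide `CC(C)[C:5]#[N+:8][O-:1]` carries an isopropyl group on C5, and its other end is O1, with N8 between them. The alkene is `[CH2:2]=[C:6](C)C(F)(F)F` in one member and `[CH2:2]=[C:6](C)F` in the other. In both, C2 is a bare methylene end and C6 carries a methyl group. The second group on C6 is what varies: trifluoromethyl in one member, fluoro in the other. C5-C6 forms and O1-C2 forms, so a ring of five atoms closes: C5, N8, O1, C2 and C6. The varied group therefore sits directly on an atom that gains a bond.

What should such a swap do? From the structures the forecaster reasoned that the trifluoromethyl group would pull electron density out of the double bond and should bring the barrier down. The forecaster judged that fluorine would pull as well, but that its lone pair would give density back to the double bond. The forecaster also expected the trifluoromethyl group to get in the way where C5 must reach C6, and that would push its barrier up somewhat. The forecaster concluded that the pull on the double bond would outweigh this penalty, and that the trifluoromethyl member would have the lower barrier. The forecaster guessed a figure for the gap as well.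

Now for the energies: the level is ωB97M-V/def2-TZVP//B3LYP-D3(BJ)/def2-SVP in the gas phase and the energies are given in electronic energy, unless something else is named; a barrier is counted from the separated molecules. On the order of the two members, the blind forecast that the trifluoromethyl member would have the lower barrier holds: the barrier in electronic energy above the separated molecules at ωB97M-V/def2-TZVP//B3LYP-D3(BJ)/def2-SVP in the gas phase for the trifluoromethyl member, 13.6 kcal/mol, is lower than that for the fluoro member, 19.1 kcal/mol. The blind forecast of 1.5 kcal/mol for the gap by which the trifluoromethyl member would lie below the other, both barriers taken in electronic energy above the separated molecules at ωB97M-V/def2-TZVP//B3LYP-D3(BJ)/def2-SVP in the gas phase, came out 4.0 kcal/mol too small. In the calculation, the barrier in electronic energy above the separated molecules at ωB97M-V/def2-TZVP//B3LYP-D3(BJ)/def2-SVP in the gas phase of the trifluoromethyl member lies 5.5 kcal/mol below that of the fluoro member.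

What happens at each transition state? The group stands on C6. The bond to ask about is C5-C6, and then O1-C2 at the methylene end. Here by bond order is meant the Wiberg bond order in the IAO basis, at B3LYP-D3(BJ)/def2-SVP. Comparing the two members bond by bond, the two members are about the same in the mean share of their change in bond order that the two forming bonds have made, the share of its change in bond order that C5-C6 has made and the share of its change in bond order that O1-C2 has made, all at the transition state. Inside the trifluoromethyl member, C5-C6 and O1-C2 are about equally far along at the transition state of the trifluoromethyl member.

How evenly do the bonds change? The synchronicity at the transition state of the trifluoromethyl member, 0.99, is larger than that at the transition state of the fluoro member, 0.91. And where on the path does the saddle point stand? The transition state is early in both members.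

Where does the step end? The reaction energy in electronic energy between the separate, relaxed molecules of the two sides at ωB97M-V/def2-TZVP//B3LYP-D3(BJ)/def2-SVP in the gas phase for the fluoro member, -45.4 kcal/mol, is higher than that for the trifluoromethyl member, -46.5 kcal/mol. A last look goes back to the barriers, where the barrier in electronic energy above the separated molecules at B3LYP-D3(BJ)/def2-SVP in the gas phase for the fluoro member, 14.2 kcal/mol, is higher than that for the trifluoromethyl member, 8.4 kcal/mol.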